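`c1ccc([C:7]#[N+:5][S-:1])cc1.N#Cc1cccc([C:2]#[CH:3])c1`

Let us begin at the board with what sits on the reacting atoms. On the left we have a chain of three atoms, S1, N5 and C7. S1 carries the formal negative charge, N5 carries the formal positive charge, and C7 bears a phenyl ring. C7 and N5 are joined by a triple bond as drawn. The partner brings the carbon-carbon triple bond between C2 and C3. C3 is the terminal carbon and bears a hydrogen, while C2 bears a benzene ring, and that ring carries a cyano group in the meta position. Here is the whole change: `c1ccc([C:7]#[N+:5][S-:1])cc1.N#Cc1cccc([C:2]#[CH:3])c1>>N#Cc1cccc(-[c:2]2[s:1][n:5][c:7](-c3ccccc3)[cH:3]2)c1`. Reading across the arrow, C7-C3 forms and S1-C2 forms, and the product holds a five-membered ring of C2, S1, N5, C7 and C3. The step drawn here, read from left to right, is a 1,3-dipolar cycloaddition of a nitrile sulfide to an alkyne.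

We have one set of structures for this step. The saddle point and the minima on both sides were optimised at B3LYP-D3(BJ)/def2-SVP, in the gas phase, and every other level we take up here is a single point on those structures. Two questions stand on the board. How high is the barrier at each level? And how far does the number at one level lie from the number at another? For the energies ahead, unless something else is named, barriers are counted from the separated molecules and given in electronic energy, in the gas phase, at B3LYP-D3(BJ)/def2-SVP.

We begin by changing the basis set alone, which takes us to B3LYP-D3(BJ)/6-31G(d). From B3LYP-D3(BJ)/def2-SVP to B3LYP-D3(BJ)/6-31G(d)//B3LYP-D3(BJ)/def2-SVP the barrier, counted from the separated molecules, moves by 0.1 kcal/mol: the two values count as about the same; both barriers are in electronic energy in the gas phase.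

Next we go to M06-2X/6-31G(d), which keeps that basis set and brings in another functional. From B3LYP-D3(BJ)/def2-SVP to M06-2X/6-31G(d)//B3LYP-D3(BJ)/def2-SVP the barrier, counted from the separated molecules, rises by 5.0 kcal/mol; both barriers are in electronic energy in the gas phase.

Staying with this functional, we turn to M06-2X/def2-TZVP, with its own basis set. From B3LYP-D3(BJ)/def2-SVP to M06-2X/def2-TZVP//B3LYP-D3(BJ)/def2-SVP the barrier, counted from the separated molecules, rises by 6.6 kcal/mol; both barriers are in electronic energy in the gas phase.

One more functional remains, on the basis set we started from. From B3LYP-D3(BJ)/def2-SVP to ωB97X-D/def2-SVP//B3LYP-D3(BJ)/def2-SVP the barrier, counted from the separated molecules, rises by 4.3 kcal/mol; both barriers are in electronic energy in the gas phase.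

Now the barriers themselves, in the same order of levels. Level after level on the same structures (the saddle point and the minima on both sides, from B3LYP-D3(BJ)/def2-SVP), the barrier in electronic energy above the separated molecules in the gas phase reads 6.1 kcal/mol at B3LYP-D3(BJ)/def2-SVP, 6.2 kcal/mol at B3LYP-D3(BJ)/6-31G(d), 11.1 kcal/mol at M06-2X/6-31G(d), 12.7 kcal/mol at M06-2X/def2-TZVP and 10.4 kcal/mol at ωB97X-D/def2-SVP.

The two ends of the arrow come next, with the same five levels in the same order. For the step as drawn, the calculation has a reaction energy of -80.1 kcal/mol between the separate, relaxed molecules of the two sides, in electronic energy at B3LYP-D3(BJ)/def2-SVP in the gas phase. The other basis set on that functional comes with a reaction energy of -80.4 kcal/mol between the separate, relaxed molecules of the two sides, in electronic energy at B3LYP-D3(BJ)/6-31G(d)//B3LYP-D3(BJ)/def2-SVP in the gas phase. Next in the row stands a reaction energy of -81.8 kcal/mol between the separate, relaxed molecules of the two sides, in electronic energy at M06-2X/6-31G(d)//B3LYP-D3(BJ)/def2-SVP in the gas phase. Beside it we write a reaction energy of -79.3 kcal/mol between the separate, relaxed molecules of the two sides, in electronic energy at M06-2X/def2-TZVP//B3LYP-D3(BJ)/def2-SVP in the gas phase. The row closes on a reaction energy of -86.2 kcal/mol between the separate, relaxed molecules of the two sides, in electronic energy at ωB97X-D/def2-SVP//B3LYP-D3(BJ)/def2-SVP in the gas phase.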